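Look at what sits on the reacting atoms, and read it straight off the reaction as drawn: `[CH2:8]=[S+:7][O-:5].C[C:6]#[C:2]C>>C[C:6]1=[C:2](C)[O:5][S:7][CH2:8]1`. As drawn, from left to right, this step is a 1,3-dipolar cycloaddition of a sulfine (a thiocarbonyl oxide) to an alkyne.

What do you have on the left? The sulfine, `[CH2:8]=[S+:7][O-:5]`, is a chain of three atoms: the methylene carbon C8, which carries two hydrogens, the sulfur S7 in the middle, and the oxygen O5 at the other end. C8 is double-bonded to S7, and S7 is single-bonded to O5. As drawn, S7 bears a formal positive charge and O5 a formal negative one. And the partner? The alkyne, `C[C:6]#[C:2]C`, has a triple bond between C6 and C2, and each of these two carbons carries one methyl group. No hydrogen stands directly on either of them. The molecule has a methyl group at each end, so swapping its two alkyne carbons changes nothing in the drawing.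

Which atoms react? On the sulfine, the two ends of the chain, C8 and O5; on the alkyne, both C6 and C2. No bond of a methyl group changes. Which bonds are involved, then? Two bonds form: C8-C6 is a new bond between two carbons, and O5-C2 is a new bond between oxygen and carbon. C8-S7 drops to a single bond. C6-C2 drops to a double bond. S7-O5 is a single line in both drawings.

And what do you get on the right? The product, `CC1=C(C)OSC1`, is a ring of five atoms with oxygen and sulfur side by side. It holds one carbon-carbon double bond with a methyl group on each of its carbons, a methylene group between the sulfur and that double bond, and no formal charge anywhere.

B3LYP-D3(BJ)/def2-SVP for energies, geometries and harmonic frequencies alike, ideal gases at 298.15 K and 1 atm each; in this class two molecules meet at the saddle point, and barriers count from the separated molecules. The Gibbs free energy of activation is the electronic barrier plus the changes in zero-point energy and thermal enthalpy, plus the entropy term, which is minus the temperature times the change in entropy. A correction of +13.7 kcal/mol leads from 13.4 kcal/mol in electronic energy to 27.1 kcal/mol in free energy. By itself the entropy term is +13.0 kcal/mol: two molecules that moved freely are one unit at the saddle point, and that motion is now vibration. Over 615 counted reactions of the class: a median of +13.8 kcal/mol, +12.6 kcal/mol to +15.3 kcal/mol for four in five; here it lies inside that range. For a further reaction of the class: its electronic barrier plus 13.8 kcal/mol, margin 1.5 kcal/mol: enough in at least four of five counted reactions. For this reaction the sum is 27.2 kcal/mol, the computed barrier 27.1 kcal/mol: a gap of 0.1 kcal/mol, inside the margin. Oxidised sulfur needs a larger basis than def2-SVP. B3LYP-D3(BJ)/def2-SVP puts this step's electronic barrier too low: on the same geometries ωB97M-V/def2-TZVP gives 23.3 kcal/mol.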